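`C=CC[N+:1](=[CH2:9])[O-:5].C[C:3](C1CC1)=[CH2:6]`

Five atoms make up the ring in which the bonds change: C9, N1 and O5 from one molecule, C6 and C3 from the other. The step as drawn runs `C=CC[N+:1](=[CH2:9])[O-:5].C[C:3](C1CC1)=[CH2:6]>>C=CC[N:1]1[CH2:9][CH2:6][C@@:3](C)(C2CC2)[O:5]1`. As drawn, from left to right, this step is a 1,3-dipolar cycloaddition of a nitrone to an alkene.

Read the left side atom by atom. In the nitrone N1 carries a formal positive charge and O5 a formal negative charge. N1 is joined to C9 by a double bond, to O5 by a single bond, and to a three-carbon chain that ends in a carbon-carbon double bond of its own. That chain carries no label and stays outside the ring. In the alkene C3 and C6 share a double bond; C6 is a methylene end, and C3 bears a methyl group and a cyclopropyl ring.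

Now the right side. Two bonds form: C9-C6 and O5-C3. C9-N1 drops to a single bond, and C6-C3 drops to a single bond. N1-O5 is drawn as a single bond on both sides. The drawn product holds a ring of five atoms, running N1, C9, C6, C3, O5, and the formal charges on N1 and O5 are gone. C3 now holds the methyl group, the cyclopropyl ring, C6 and O5.

The drawing leaves open where the top of the climb lies, how high it stands, and how far the new bonds have come there. The setting, unless another is named: electronic energy, B3LYP-D3(BJ)/def2-SVP, the gas phase, with a barrier measured from the complex of the two partners. Bond orders are Wiberg bond orders in the IAO basis. The path has a single stage.

Take the top of the climb. Where on the path does the transition state lie? The transition state lies at 46% of the stretch of the path in which the bonds change.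

How high does it stand? The calculation finds a 14.8 kcal/mol barrier in electronic energy above the complex of the two partners at B3LYP-D3(BJ)/def2-SVP in the gas phase. Beside that figure stands an 18.0 kcal/mol barrier in electronic energy above the complex of the two partners at ωB97M-V/def2-TZVP//B3LYP-D3(BJ)/def2-SVP in the gas phase.

How far have the two forming bonds come there? At the transition state the two forming bonds stand, on average, at 36% of their change in bond order; under 40% counts as early and over 60% as late, so it is early; the per cent of the stretch measures something else, the place on the way.

The atom pairs to read next are C9 with C6 and O5 with C3. 49% of the way along the stretch of the path in which the bonds change, the electronic energy at B3LYP-D3(BJ)/def2-SVP in the gas phase lies 14.7 kcal/mol above the complex of the two partners; C9-C6 measures 2.11 Å (bond order 0.46), O5-C3 measures 2.17 Å (0.32).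

The same two pairs, C9 with C6 and O5 with C3, are worth reading once again. 96% of the way along that stretch, the energy lies at -15.4 kcal/mol; C9-C6 measures 1.57 Å (bond order 0.96), O5-C3 measures 1.65 Å (0.80). At 96% of that stretch the path is not yet at its end: the energy there lies 8.0 kcal/mol above the minimum at the product end of the path. The calculation gives a reaction energy that comes to -23.4 kcal/mol in electronic energy between the minima at the two ends of the path at B3LYP-D3(BJ)/def2-SVP in the gas phase.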